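`CC(=O)C1=CC(=O)[CH:5]=[CH:6]C1=O.FC(F)(F)[C:10](=[O:7])[O:2][OH:4]>>CC(=O)C1=CC(=O)[C@@H:5]2[C@H:6](C1=O)[O:4]2.FC(F)(F)[C:10]([OH:7])=[O:2]`

`CC(=O)C1=CC(=O)[CH:5]=[CH:6]C1=O.C[C:10](=[O:7])[O:2][OH:4]>>CC(=O)C1=CC(=O)[C@@H:5]2[C@H:6](C1=O)[O:4]2.C[C:10]([OH:7])=[O:2]`

The two reactions shown share their class: either one, taken from left to right as drawn, is an epoxidation of an alkene by a peracid (the Prilezhaev reaction).

The single change between the two structures is the group on C10: the trifluoromethyl member carries a trifluoromethyl group there, and the methyl member carries a methyl group. On the left of each reaction stand two molecules: the acetyl-substituted quinone and the peracid. The peracid has a chain that runs from C10 through O2 to O4 and ends in H4, with O7 as the carbonyl oxygen on C10. On the right stand two molecules as well: the quinone with an epoxide ring in place of its C5-C6 double bond, and a carboxylic acid. In both members the right-hand side has three new bonds: C5-O4 and C6-O4, which close the three-membered ring, and H4-O7. Two bonds of the left-hand side are gone: O4-H4 and O4-O2. C5-C6 drops to a single bond, C10-O7 drops to a single bond, and O2-C10 rises to a double bond. The changed group is bonded to C10 on both sides, so it sits on an atom whose bonds to oxygen change. On the left, O4 and H4 stand further off along the chain. On the right, the group belongs to the acid, a separate molecule from the epoxide, and has no link to C5, C6 or O4.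

Only the level changes; the reaction energies stay electronic and in the gas phase; a difference of 1.0 kcal/mol or less is too close to call; above that, the lower reaction energy is the more negative or less positive one; right-hand side less left-hand side, taken between the separate, relaxed molecules of the two sides: that is either member's reaction energy; the same structures, those optimised at B3LYP-D3(BJ)/def2-SVP, are used at both levels.

Taken at M06-2X/def2-TZVP, the reaction energy is -51.3 kcal/mol in the trifluoromethyl member's case and -47.7 kcal/mol in the methyl member's; the two differ by 3.6 kcal/mol, with the trifluoromethyl member the lower.

At ωB97M-V/def2-TZVP the reaction energy of the trifluoromethyl member is -48.0 kcal/mol and that of the methyl member -44.6 kcal/mol: the trifluoromethyl member is lower in reaction energy by 3.4 kcal/mol.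

The methyl member's reaction energy less the trifluoromethyl member's equals the energy of an exchange on paper, in which the methyl member's reaction runs forwards and the trifluoromethyl member's backwards.

As the level changes, the trifluoromethyl member's reaction energy shifts by +3.3 kcal/mol, the methyl member's by +3.1 kcal/mol; that takes the difference from +3.6 kcal/mol to +3.4 kcal/mol: a change of 0.2 kcal/mol.

From 492 reactions of this class 756 pairs were formed and counted: 0.2 kcal/mol is the median size of a difference's change, 3.1 kcal/mol that of a reaction energy's shift; in eight pairs out of ten the change is 0.4 kcal/mol or less; 420 pairs can be ranked at M06-2X/def2-TZVP, and at ωB97M-V/def2-TZVP the ranking is unchanged in 391, reversed in none and lost, as too close, in 29; this pair is one of the pairs counted for the class.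

If a pair is a new one of this class, no correction is applied: the difference at M06-2X/def2-TZVP is taken over at ωB97M-V/def2-TZVP, and eight times out of ten that misses by 0.4 kcal/mol or less; the ranking is kept in 391 of 420 ranked pairs; a difference changes by 0.2 kcal/mol in the median, a reaction energy on its own shifts by 3.1 kcal/mol: at least twice as much; whether either level is right in itself, these counts do not say.

In this pair the difference changes by 0.2 kcal/mol, within the rule's 0.4 kcal/mol; the ranking is the same both times: the trifluoromethyl member lies lower at M06-2X/def2-TZVP and at ωB97M-V/def2-TZVP.

How often such an estimate holds was counted on some computed cases of the class; for further cases it may hold less often.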